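Problem as set. The step is `[H]/N=[C:8]1\[CH2:3][C:9]1(O)[O:2]C>>[H]/N=[C:8](\[O:2]C)[C:9](O)=[CH2:3]`: a single molecule, `[H]/N=[C:8]1\[CH2:3][C:9]1(O)[O:2]C`, rearranges to a single molecule, `[H]/N=[C:8](\[O:2]C)[C:9](=[CH2:3])O`. How high is the barrier, and how long are C8-O2, C8-C3 and C9-O2 at the transition state? On convention: what follows is electronic energy at B3LYP-D3/TZVP in the gas phase wherever nothing else is named, with each barrier counted from the reactant as the data set optimised it on its own. The energies are the RGD1 data set's own, at B3LYP-D3/TZVP; the set assigned the saddle point to this reaction with a trained classifier and reports no path followed from it at a DFT level; bond orders and charges are ours, at B3LYP-D3(BJ)/def2-SVP on the data set's geometries.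

Solution, beginning with the drawings. In the reactant C8, C3 and C9 make up a three-membered ring. C8 carries the exocyclic imine nitrogen, C3 is a methylene, and C9 carries a hydroxyl group and the methoxy oxygen O2. In the product there is no ring: C8 keeps its double bond to nitrogen and now bears O2, while C9 keeps its hydroxyl group. Comparing the two drawings gives the bond list. C8-O2 forms. C8-C3 breaks. C9-O2 breaks. C9-C3 rises to a double bond. The bond from C8 to C9 is there on both sides, so the methoxy group has shifted from one carbon to its neighbour. The reacting atoms O2, C8, C3 and C9 form a ring of four atoms at the transition state.

What to settle next: how stretched each breaking bond is at the saddle point, and what that costs. The forecaster reasoned that the two oxygen substituents on C9 would support positive character there as the ring bond loosens. It reasoned that the imine would let C8 accept the incoming oxygen, with O2 roughly bridging the two carbons. From this it expected ring cleavage to be late and the oxygen transfer to be earlier. The ring bond should therefore be stretched beyond an ordinary single bond, and C9-O2 was expected to be only moderately elongated.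

For the geometry the calculation gives 2.00 Å for C8-O2 and 2.46 Å for C8-C3 and 1.77 Å for C9-O2 at the transition state. On the ring bond: the forecast of 2.15 Å for C8-C3 is 0.31 Å shorter than the calculated value. On the bond that the methoxy group gives up: the forecast of 1.95 Å for C9-O2 is 0.18 Å longer than the calculated value.

A note on terms for the electronic side: by bond order is meant the Wiberg bond order in the IAO basis, by charge the IAO charge, at B3LYP-D3(BJ)/def2-SVP on the data set's geometries. On how far each bond has come: C8-C3 has made 75% of its change in bond order at the transition state, C9-O2 has made 54% of its change in bond order, and C8-O2 has made 27% of its change in bond order. The calculation also finds a C9-C3 bond order of 1.34. For the charges at the two ends of the broken ring bond it gives a charge of -0.50 e on C3 and a charge of 0.29 e on C8. As for position, the transition state is central.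

Now the height. The forecaster argued that two sigma bonds would have to break in one step. It thought that alkoxy groups migrate less readily than hydrogen or alkyl. It expected the opening of the small ring and a stabilised product to offset only part of that cost.

The calculation gives a barrier in electronic energy at B3LYP-D3/TZVP in the gas phase (above the reactant as the data set optimised it on its own) that comes to 55.2 kcal/mol. On the barrier: the blind forecast of 38.0 kcal/mol for the barrier in electronic energy at B3LYP-D3/TZVP in the gas phase (above the reactant as the data set optimised it on its own) lies 17.2 kcal/mol under the calculated value. For the balance between the two sides the calculation gives a -31.1 kcal/mol reaction energy in electronic energy at B3LYP-D3/TZVP in the gas phase (between the molecules of the two sides, each as the data set optimised it on its own). The way back then faces a reverse barrier of 86.4 kcal/mol in electronic energy at B3LYP-D3/TZVP in the gas phase (above the product as the data set optimised it on its own).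

Answer: a barrier of 55.2 kcal/mol in electronic energy at B3LYP-D3/TZVP in the gas phase (above the reactant as the data set optimised it on its own); C8-O2 at 2.00 Å and C8-C3 at 2.46 Å and C9-O2 at 1.77 Å at the transition state.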